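What could the forecaster see, and what lay beyond its view? It had the structures, the bonds that change, the level and the medium, and every number of the calculation stayed hidden from it. The step as drawn is `C/[CH:7]=[CH:5]/[CH:4]=[CH2:6].c1coc([CH:9]=[O:8])n1>>C[C@@H:7]1[CH:5]=[CH:4][CH2:6][C@@H:9](c2ncco2)[O:8]1`. As drawn, from left to right, this step is a hetero-Diels-Alder reaction of a diene with a heterodienophile. Partner A is `[CH2:6]=[CH:4]/[CH:5]=[CH:7]/C`, which bears C4, C5, C6 and C7, and partner B is `[O:8]=[CH:9]c1ncco1`, which bears O8 and C9.

What can be read off the drawing? C7 carries the methyl group and C6 is a methylene end. C9 is the carbonyl carbon, and it carries a five-membered ring holding nitrogen and oxygen. Two bonds form, C6-C9 and C7-O8, and a ring of six atoms closes around O8. C4-C5 rises to a double bond, C6-C4 and C5-C7 drop to single bonds, and C9-O8 drops to a single bond.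

What would a reader of structures alone make of this? The forecaster reasoned that the two new bonds join different kinds of atoms and so would grow unevenly. It expected C6-C9 to be the more advanced bond, since an electrophilic carbonyl carbon would meet the unsubstituted end of the diene. It reasoned that C7-O8 should stay long, since the methyl-bearing C7 should suit the weakly nucleophilic oxygen poorly. For the height of the barrier, the forecaster argued that the strong carbonyl pi bond and the need for an s-cis diene would cost energy. It expected the ring on C9 to ease that cost somewhat. The forecaster judged that the overall position along the path should be central, and it guessed one figure for the barrier and one length for each new bond.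

Is there a true saddle point between the two sides? The optimised structure shows a single imaginary frequency of 481i cm-1.

Take the carbon-carbon contact, where the calculation has a C6-C9 distance of 2.16 Å at the transition state. The forecast of 2.02 Å for C6-C9 came out 0.14 Å too short, which counts as a hit. Next comes a C6-C9 distance of 1.54 Å at the product end of the path.

The oxygen end of the new ring is the next thing to measure, and here the saddle point has a C7-O8 distance of 1.96 Å at the transition state. The forecast of 2.40 Å for C7-O8 came out 0.44 Å too long. The path then reaches a C7-O8 distance of 1.43 Å at the product end of the path.

Distances alone leave open how far each bond has come, and a yardstick is needed. For that purpose, by bond order is meant the Wiberg bond order in the IAO basis, by charge the IAO charge, at B3LYP-D3(BJ)/def2-SVP. The two new contacts stand at a bond order of 0.41 for C6-C9 at the transition state and a bond order of 0.38 for C7-O8. The old framework shows a bond order of 1.45 for C4-C5, a bond order of 1.43 for C6-C4 and a bond order of 1.37 for C5-C7, and the carbonyl shows a bond order of 1.43 for C9-O8. The two forming bonds have made 41% of their change in bond order on average. The blind forecast that the transition state would be central holds: the transition state is central. And the two bonds compared with each other? C6-C9 and C7-O8 are about equally far along at the transition state. Over the whole route, along the path C6-C9 and C7-O8 change together, and along the path the bonds change in one stage.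

What happens to the charge on the carbonyl atoms? C9 goes from 0.24 e on C9 at the reactant end of the path to 0.12 e on C9 at the transition state. O8 goes from -0.35 e on O8 at the reactant end of the path to -0.42 e on O8 at the transition state.

Which orbital pairing is open to the partners? Here the gap from the HOMO of partner A to the LUMO of partner B at B3LYP-D3(BJ)/def2-SVP, 3.9 eV, is smaller than the gap from the HOMO of partner B to the LUMO of partner A at B3LYP-D3(BJ)/def2-SVP, 6.8 eV.

Now the energies, and what they are counted in has to be fixed: here the level is ωB97M-V/def2-TZVP//B3LYP-D3(BJ)/def2-SVP in the gas phase, energies are told in electronic energy with zero-point energy and a barrier is measured from the separated molecules, save where something else is named. What does it cost to bring the partners into their saddle-point shapes, and what comes back? The 26.3 kcal/mol of electronic energy to distort partner A, the 12.7 kcal/mol of electronic energy to distort partner B and the electronic interaction energy of -22.8 kcal/mol between them add up to the barrier of 16.2 kcal/mol in electronic energy above the separated molecules at B3LYP-D3(BJ)/def2-SVP in the gas phase.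

Where does the step end? The calculation has a reaction energy that comes to -24.1 kcal/mol between the separate, relaxed molecules of the two sides, in electronic energy with zero-point energy at ωB97M-V/def2-TZVP//B3LYP-D3(BJ)/def2-SVP in the gas phase.

One question is left, the height of the pass itself. The step faces a barrier that comes to 23.1 kcal/mol above the separated molecules, in electronic energy with zero-point energy at ωB97M-V/def2-TZVP//B3LYP-D3(BJ)/def2-SVP in the gas phase. The blind forecast of 24.0 kcal/mol for the barrier in electronic energy with zero-point energy above the separated molecules at ωB97M-V/def2-TZVP//B3LYP-D3(BJ)/def2-SVP in the gas phase came out 0.9 kcal/mol too high, which counts as a hit. This step's numbers are for its exo transition state, which lies above the endo one.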